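Question: how high is the barrier, and what does the transition state look like, when `[CH2-]/[NH+]=N/C[C@@]1(C)C[C@@H]1C` closes to `CC1CNN2CC2(C)C1`?

The forecaster could see the two drawn structures, the list of bonds that change, the method and the medium; it could see no energy, no length and no bond order from the calculation. The labelled reaction is `C[C@H:1]1C[C@:9]1(C)C/[N:2]=[NH+:6]/[CH2-:4]>>C[CH:1]1C[C:9]2(C)C[N:2]2[NH:6][CH2:4]1`. In the reactant, C4 is the terminal methylene carbon with the formal negative charge, N6 carries the formal positive charge and a hydrogen, and N2 is tied through a methylene linker to C9. C9 and C1 are two corners of a three-membered carbon ring, and each of them bears a methyl group. On the way to the product C1-C4 forms, C9-N2 forms, and C9-C1 breaks. The product as drawn holds a six-membered ring fused to a three-membered ring made of N2, C9 and the linker carbon.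

The forecaster pictured C4 attacking C1 from the side opposite to C9. It reasoned that N2 would close onto C9 while the ring bond gave way. The forecaster thought that C9 should tolerate positive character, so that the carbon-carbon bond would form ahead of the carbon-nitrogen bond. The forecaster therefore expected a forming carbon-carbon distance like that of a nucleophilic displacement, and it expected the carbon-nitrogen distance to be longer. The forecaster judged that all three bond changes would be partly advanced, so that the transition state should be central. For the barrier, the forecaster argued that the charge-separated reactant should lie high in energy, while the tethered attack would demand a constrained geometry. The forecaster concluded that the barrier would be moderate.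

Now the calculation, beginning with the geometry. At the saddle point the reacting atoms form a ring of five atoms. The optimised structure has C1-C4 measuring 2.23 Å at the transition state. On this distance, the forecast of 2.15 Å for C1-C4 is 0.08 Å shorter than the calculated value and counts as a hit. The second new bond appears with C9-N2 measuring 2.39 Å. The forecast of 2.35 Å for C9-N2 is 0.04 Å shorter than the calculated value and counts as a hit. The bond of the carbon ring that opens shows C9-C1 measuring 2.09 Å, against C9-C1 measuring 1.52 Å at the reactant end of the path.

The next question is how far each bond has come. One convention is needed here: the bond orders are of Wiberg's kind, in the IAO basis and the charges are IAO charges, at B3LYP-D3(BJ)/def2-SVP. By that count, C9-C1 has made 51% of its change in bond order at the transition state, and C1-C4 has made 39% of its change in bond order. For the carbon-nitrogen bond, C9-N2 has made 19% of its change in bond order. Over the set, the three forming and breaking bonds have made 36% of their change in bond order on average. As to the place of the saddle point on the path, the blind forecast that the transition state would be central does not hold: the saddle point is early.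

What remains is the height. For the energies, unless something else is named, an energy here is an electronic energy at ωB97M-V/def2-TZVP on geometries from B3LYP-D3(BJ)/def2-SVP in the gas phase, and a barrier is counted from the minimum at the reactant end of the path. The whole change comes with a reaction energy of -26.5 kcal/mol in electronic energy between the minima at the two ends of the path at ωB97M-V/def2-TZVP//B3LYP-D3(BJ)/def2-SVP in the gas phase. The climb to the saddle point comes out as a 61.4 kcal/mol barrier in electronic energy above the minimum at the reactant end of the path at ωB97M-V/def2-TZVP//B3LYP-D3(BJ)/def2-SVP in the gas phase. Concerning that height, the blind forecast of 25.0 kcal/mol for the barrier in electronic energy above the minimum at the reactant end of the path at ωB97M-V/def2-TZVP//B3LYP-D3(BJ)/def2-SVP in the gas phase lies 36.4 kcal/mol under the calculated value.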